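How do these two molecules join up, and how high is the climb between them?

Let us take it from the drawing, one atom at a time. Here is the step as drawn: `C[C:1](=[O:6])[C:9](CC#N)=[C:3]=[O:5].FC(F)(F)[CH:8]=[O:2]>>C[C:1]1=[C:9](CC#N)[C:3](=[O:5])[O:2][C@@H:8](C(F)(F)F)[O:6]1`. C1 carries a methyl group and is doubly bonded to O6. C9 carries the cyanomethyl group and lies between C1 and C3. C3 is the ketene carbon, doubly bonded to both C9 and O5. In the partner, C8 carries the trifluoromethyl group and one hydrogen, and it is doubly bonded to O2. Two bonds form, O6-C8 and C3-O2. C1-C9 rises to a double bond, while O6-C1, C9-C3 and C8-O2 each drop to a single bond. The product holds a six-membered ring.

As drawn, from left to right, this step is a [4+2] cycloaddition of an alpha-oxoketene with a carbonyl compound to a 1,3-dioxin-4-one.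

Now think as someone with only these structures in hand. The forecaster reasoned that C3 should be strongly electrophilic and that the lone pairs of O2 would be aimed at it. It expected C3-O2 to change ahead of O6-C8. It thought that O6 would then close quickly onto C8, and it concluded that no intermediate would intervene and that the path would run in one stage. The forecaster reasoned that so strongly exothermic a step should have an early transition state. It also guessed a figure for the barrier above the complex.

Now follow the path from the reactant end. From here on, the level is B3LYP-D3(BJ)/def2-SVP in the gas phase and the energies are given in electronic energy, unless something else is named; a barrier is counted from the complex of the two partners. By bond order is meant the Wiberg bond order in the IAO basis, by charge the IAO charge.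

On the computed path, look at O6-C8 and C3-O2: at 24% of the stretch of the path in which the bonds change the electronic energy at B3LYP-D3(BJ)/def2-SVP in the gas phase is 4.0 kcal/mol above the complex of the two partners, with O6-C8 at 2.14 Å (bond order 0.17), C3-O2 at 2.32 Å (0.09).

Where does the transition state lie? The transition state lies at 37% of the stretch of the path in which the bonds change. As for its position, the blind forecast that the transition state would be early holds: judged by how far the bond changes have come at the transition state, 19% on average (under 40% early, over 60% late), the transition state is early; the per cent of the stretch says where it lies on the way, which is another measure.

How high is that point? The calculation gives a barrier of 7.7 kcal/mol in electronic energy above the complex of the two partners at ωB97M-V/def2-TZVP//B3LYP-D3(BJ)/def2-SVP in the gas phase. Beside it stands a barrier of 4.4 kcal/mol in electronic energy above the complex of the two partners at B3LYP-D3(BJ)/def2-SVP in the gas phase. The blind forecast of 7.0 kcal/mol for the barrier in electronic energy above the complex of the two partners at B3LYP-D3(BJ)/def2-SVP in the gas phase was 2.6 kcal/mol too high.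

Do O6-C8 and C3-O2 change together or one after the other? O6-C8 is half changed at 60% of the stretch of the path in which the bonds change, and C3-O2 is half changed at 66% of that stretch. The blind forecast that C3-O2 would change before O6-C8 along the path has the numbers leaning against it: they put O6-C8 ahead, though not by enough on every measure for a firm call. The forecast that the path would run in one stage holds: along the path the bonds change in one stage.

Now take O6-C8 and C3-O2 once more: at 50% of the stretch of the path in which the bonds change the electronic energy at B3LYP-D3(BJ)/def2-SVP in the gas phase is 3.6 kcal/mol above the complex of the two partners, with O6-C8 at 1.93 Å (bond order 0.36), C3-O2 at 2.01 Å (0.28).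

For scale, the point at 50% of that stretch is not the path's end: its energy stands 35.0 kcal/mol above the minimum at the product end of the path. In the calculation, the step as a whole has a reaction energy in electronic energy between the minima at the two ends of the path at B3LYP-D3(BJ)/def2-SVP in the gas phase that comes to -31.4 kcal/mol.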